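Take the structures as drawn, and look at what surrounds the reacting atoms: `COc1cc([S@@+](C)[O-])ccc1-c1nc2c(OC)c[n:4]cc2[nH]1.c1(ccc(cc1)[CH2:7][Br:2])F>>COc1cc([S@@+](C)[O-])ccc1-c1nc2c(OC)c[n+:4]([CH2:7]c3ccc(F)cc3)cc2[nH]1.[Br-:2]`. What do you see at N4? It belongs to a six-membered ring fused to a five-membered ring, it bears no substituent in the reactant, and its two neighbours are ring carbons that each carry one hydrogen. One of those neighbours is bonded to the carbon bearing the methoxy group. And at C7? This methylene carbon carries Br2 and the fluorinated benzene ring. Which bonds change? N4-C7 forms and C7-Br2 breaks, and in the product N4 bears a positive formal charge beside a bromide ion.

The drawing shows a substitution of halide by a pyridine-type ring nitrogen.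

So how high is the barrier, and how many correct numbers can you quote for one saddle point? Let us fix a convention: the scale is gas-phase electronic energy, from the separated molecules, unless said otherwise. A neural network potential named OrbMol v2 yielded energies and geometries. On that footing, the saddle point carries a 20.3 kcal/mol barrier above the separated molecules, in electronic energy. The barrier comes from one starting conformer.

Now change the kind of energy. In free energy (298 K, 1 atm, Grimme's treatment of low modes), the barrier counted from the separated molecules is 14.3 kcal/mol higher than in electronic energy. The saddle point then stands at a 34.6 kcal/mol barrier above the separate molecules, in free energy. What does that treatment of low modes do? It places each vibration's entropy between that of a spring-like oscillator and that of a free rotor, the softer the vibration the closer to the rotor, and it treats the entropy alone in this way.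

Next, what about the zero itself? Two partners offer you a second one. Counting from the complex of the two partners instead of the isolated molecules puts 6.1 kcal/mol on the electronic barrier. For this same saddle point you can quote a 26.4 kcal/mol barrier above the complex of both partners, in electronic energy. Its counterpart for the other kind of energy is a 27.6 kcal/mol barrier above the partners' complex, in free energy. The potential imitates ωB97M-V with def2-TZVPD.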